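Student: When someone quotes the barrier for this rearrangement, which number do they mean?

Tutor: Start with the structure, `Clc1ccccc1/[CH:2]=[CH:7]\[CH2:5][O:9][CH:3]=[CH2:8]`. An oxygen atom, O9, links a vinyl group, C3 and C8, to an allyl chain, C5, C7 and C2. The chlorophenyl ring sits on C2, with its chlorine next to the point of attachment, and the C7-C2 alkene is drawn cis. C8 carries only hydrogens. To reach `Clc1ccccc1[C@H:2]([CH2:8][CH:3]=[O:9])[CH:7]=[CH2:5]`, C8-C2 forms and O9-C5 breaks. C3-O9 rises to a double bond and so does C5-C7, while C8-C3 drops to a single bond and C7-C2 drops to a single bond as well. The reacting atoms form a ring of six atoms at the transition state, in a chair shape.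

What would one say from the drawing alone? A forecaster reasoned that the aryl group on the bond-forming carbon would help spread the partial charges that arise as the carbon-oxygen bond loosens. It thought that the cis alkene and the chlorine would take back part of that benefit, so it expected a barrier somewhat under that of the unsubstituted parent. For the reaction energy, the forecaster argued that trading the vinyl ether for an aldehyde should release energy, and that the lost conjugation between ring and alkene should trim this release.

Now a convention is needed: the level is ωB97M-V/def2-TZVP//B3LYP-D3(BJ)/def2-SVP in the gas phase and the energies are given in electronic energy, unless something else is named; a barrier is counted from the reactant at its lowest located minimum. On that footing the saddle point stands for a 36.6 kcal/mol barrier in electronic energy above the reactant at its lowest located minimum at ωB97M-V/def2-TZVP//B3LYP-D3(BJ)/def2-SVP in the gas phase. The blind forecast of 27.0 kcal/mol for the barrier in electronic energy above the reactant at its lowest located minimum at ωB97M-V/def2-TZVP//B3LYP-D3(BJ)/def2-SVP in the gas phase came out 9.6 kcal/mol too low. Across the whole step the calculation finds a reaction energy in electronic energy between the separate, relaxed molecules of the two sides at ωB97M-V/def2-TZVP//B3LYP-D3(BJ)/def2-SVP in the gas phase that comes to -15.6 kcal/mol. Regarding that balance, the blind forecast of -14.0 kcal/mol for the reaction energy in electronic energy between the separate, relaxed molecules of the two sides at ωB97M-V/def2-TZVP//B3LYP-D3(BJ)/def2-SVP in the gas phase came out 1.6 kcal/mol too high, which counts as a hit.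

The same saddle point carries other numbers too. Take the starting point of the count: following the path back from the saddle point leads to a minimum of its own, and from there one has a 34.7 kcal/mol barrier in electronic energy above the minimum at the reactant end of the path at ωB97M-V/def2-TZVP//B3LYP-D3(BJ)/def2-SVP in the gas phase.

Then comes the level of theory, with the geometries left as they are: the barrier in electronic energy above the reactant at its lowest located minimum in the gas phase, always with the saddle point and the minima on both sides as optimised at B3LYP-D3(BJ)/def2-SVP, comes to 29.7 kcal/mol at B3LYP-D3(BJ)/def2-SVP, 33.5 kcal/mol at B3LYP/6-31G(d), 37.6 kcal/mol at M06-2X/def2-TZVP, 35.8 kcal/mol at ωB97X-D/6-311+G(d,p) and 36.6 kcal/mol at ωB97M-V/def2-TZVP. Each can be set against the geometry's own level. In electronic energy in the gas phase, the change from B3LYP-D3(BJ)/def2-SVP to B3LYP/6-31G(d)//B3LYP-D3(BJ)/def2-SVP raises the barrier, counted from the reactant at its lowest located minimum, by 3.8 kcal/mol. In electronic energy in the gas phase, the change from B3LYP-D3(BJ)/def2-SVP to ωB97X-D/6-311+G(d,p)//B3LYP-D3(BJ)/def2-SVP raises the barrier, counted from the reactant at its lowest located minimum, by 6.1 kcal/mol. In electronic energy in the gas phase, the change from B3LYP-D3(BJ)/def2-SVP to M06-2X/def2-TZVP//B3LYP-D3(BJ)/def2-SVP raises the barrier, counted from the reactant at its lowest located minimum, by 7.9 kcal/mol.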